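I begin with what the forecaster could see. The forecaster saw the structures, the bonds that change, the level and the medium. It saw no number from any calculation. Neither an energy nor a length can be read off a drawing, so I start where it started, with the drawing: `Clc1ccccc1[C:5]#[N+:1][O-:2].CCO[C:6]#[CH:4]>>CCO[c:6]1[o:2][n:1][c:5](-c2ccccc2Cl)[cH:4]1`.

The step drawn here, read from left to right, is a 1,3-dipolar cycloaddition of a nitrile oxide to an alkyne.

Partner A is `[O-:2][N+:1]#[C:5]c1ccccc1Cl`, which bears N1, O2 and C5, and partner B is `[CH:4]#[C:6]OCC`, which bears C4 and C6.

I read the atoms one at a time. As drawn, C5 is triply bonded to N1. N1 carries the formal plus charge and O2 the formal minus charge. C5 also carries a phenyl ring, and the chlorine sits on the ring carbon next to the one joined to C5. In the other molecule, C4 and C6 share the triple bond. C4 carries the hydrogen. C6 carries the ethoxy group. Two bonds must form: C5-C4 and O2-C6. The product holds a five-membered ring. That much is settled by the drawing alone.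

Now the forecaster's reasoning. It reasoned that the ethoxy group would push electron density onto C4. It thought C5 would be the electrophilic end of the dipole. It expected C5-C4 to be the shorter of the two forming bonds at the transition state, with O2-C6 lagging. The forecaster reasoned that the ethoxy group should also raise the frontier orbital energy of the alkyne. It expected this to speed the addition and to keep the barrier below that of an unactivated alkyne. The forecaster reasoned that the step would be strongly exothermic because a new ring would be created from a triple bond and a dipole. It concluded that the transition state should be early. It guessed one figure for the barrier and one length for each forming bond.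

I leave the forecast here and turn to the calculation. Is there one barrier or a sequence of them? The path has a single stage. The saddle point has a single imaginary frequency of 409i cm-1. At the transition state the reacting atoms form a ring of five atoms.

I begin with the carbon-carbon contact. The optimised structure has C5-C4 measuring 2.15 Å at the transition state. The forecast of 2.15 Å for C5-C4 turned out exactly right, which counts as a hit. The path ends with C5-C4 measuring 1.43 Å at the product end of the path.

Now the carbon-oxygen contact. At the saddle point I find O2-C6 measuring 2.67 Å at the transition state. The forecast of 2.45 Å for O2-C6 turned out 0.22 Å too short. Its path ends with O2-C6 measuring 1.34 Å at the product end of the path.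

What does the imaginary mode do with these two contacts? Of the stretching of the two forming bonds in the imaginary mode, C5-C4 makes up 77%.

Lengths are one measure, and I want a second. For this second measure, by bond order is meant the Wiberg bond order in the IAO basis, by charge the IAO charge, at B3LYP-D3(BJ)/def2-SVP. The two new contacts show C5-C4 with a bond order of 0.29 at the transition state and O2-C6 with a bond order of 0.13. Inside the partners I find N1-O2 with a bond order of 1.40, C5-N1 with a bond order of 2.08 and C4-C6 with a bond order of 2.45.

How far along the way is that? C5-C4 has covered 23% of the way to its product bond order, and O2-C6 has covered 11% of the way to its product bond order. On average the two forming bonds stand at 17% of their change in bond order. The calculation also assigns a synchronicity of 0.66 at the transition state. The blind forecast that the transition state would be early holds: the saddle point is early.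

That leaves the energies. Energies are given in electronic energy at ωB97M-V/def2-TZVP//B3LYP-D3(BJ)/def2-SVP in the gas phase and a barrier is counted from the separated molecules, unless something else is named.

I look at the frontier orbitals next. The gap from the HOMO of partner A to the LUMO of partner B at B3LYP-D3(BJ)/def2-SVP, 7.9 eV, is larger than the gap from the HOMO of partner B to the LUMO of partner A at B3LYP-D3(BJ)/def2-SVP, 4.8 eV.

Then I ask what the partners pay to reach the saddle point. The electronic distortion energy of partner A at B3LYP-D3(BJ)/def2-SVP in the gas phase, 16.1 kcal/mol, is larger than that of partner B, 6.4 kcal/mol. Against that cost stands an electronic interaction energy of -14.6 kcal/mol between the two distorted partners at the transition state at B3LYP-D3(BJ)/def2-SVP in the gas phase.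

Across the whole step I get a reaction energy of -93.2 kcal/mol at ωB97M-V/def2-TZVP//B3LYP-D3(BJ)/def2-SVP in the gas phase, in electronic energy, between the separate, relaxed molecules of the two sides.

Two barriers remain. One is an 8.0 kcal/mol barrier at B3LYP-D3(BJ)/def2-SVP in the gas phase, in electronic energy, above the separated molecules. The other is a 13.4 kcal/mol barrier at ωB97M-V/def2-TZVP//B3LYP-D3(BJ)/def2-SVP in the gas phase, in electronic energy, above the separated molecules. The blind forecast of 12.0 kcal/mol for the barrier in electronic energy above the separated molecules at ωB97M-V/def2-TZVP//B3LYP-D3(BJ)/def2-SVP in the gas phase turned out 1.4 kcal/mol too low, which counts as a hit.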